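This case begins at the reactant end of the path, with the two species as drawn and every reacting atom labelled: `COC(=O)C[N+:3](=[CH2:9])[O-:8].O=[N+]([O-])[CH:4]=[CH2:6]>>COC(=O)C[N:3]1[CH2:9][C@H:4]([N+](=O)[O-])[CH2:6][O:8]1`. As drawn, from left to right, this step is a 1,3-dipolar cycloaddition of a nitrone to an alkene.

In the nitrone, N3 bears a formal positive charge and O8 a formal negative charge; N3 is double-bonded to the methylene carbon C9 and single-bonded to O8. Its remaining substituent is a methylene carbon that carries a methyl ester group. In the alkene, C4 bears the nitro group and is double-bonded to the terminal methylene carbon C6. The drawing calls for two new bonds: C9-C4 forms and O8-C6 forms. C9-N3 drops to a single bond, and C4-C6 drops to a single bond. On the product side the formal charges on N3 and O8 are gone. The product is a ring of five atoms, running N3, C9, C4, C6, O8 and back to N3, with the nitro group on C4 and the ester-bearing side chain on N3.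

Three matters remain open to the calculation: the place of the transition state on the path, the height of the barrier, and the progress of the forming bonds at that transition state. These matters need a common footing: unless something else is named, barriers are counted from the complex of the two partners and given in electronic energy, in the gas phase, at B3LYP-D3(BJ)/def2-SVP. In the same way, the bond orders are of Wiberg's kind, in the IAO basis. The path runs in one stage.

The pairs to look at are C9 with C4 and O8 with C6, the atoms that the new bonds join. 1% of the way along the stretch of the path in which the bonds change, the electronic energy at B3LYP-D3(BJ)/def2-SVP in the gas phase lies 1.4 kcal/mol above the complex of the two partners; C9-C4 measures 2.82 Å (bond order 0.06), O8-C6 measures 2.38 Å (0.12).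

The next place to examine is the saddle point between the two ends of the path, where the reacting atoms N3, C9, C4, C6 and O8 form a ring of five atoms and which is exo, the nitro group being the reference group. Where does the transition state lie? The transition state lies at 48% of the stretch of the path in which the bonds change. How high does the transition state stand? The calculation finds a barrier of 7.0 kcal/mol at B3LYP-D3(BJ)/def2-SVP in the gas phase, in electronic energy, above the complex of the two partners. Beside it stands a barrier of 9.2 kcal/mol at ωB97M-V/def2-TZVP//B3LYP-D3(BJ)/def2-SVP in the gas phase, in electronic energy, above the complex of the two partners. How far have the two forming bonds come at the transition state? The two forming bonds have made 37% of their change in bond order at the transition state, on average: by that measure (under 40% early, over 60% late) it is early; where it lies on the way, in per cent of the stretch, is another measure.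

The lengths of C9-C4 and O8-C6 at this place on the path are the next thing to read. 48% of the way along the stretch of the path in which the bonds change, the electronic energy at B3LYP-D3(BJ)/def2-SVP in the gas phase lies 7.0 kcal/mol above the complex of the two partners; C9-C4 measures 2.30 Å (bond order 0.31), O8-C6 measures 1.95 Å (0.44).

From the point at 48% of that stretch the energy has 33.0 kcal/mol yet to fall to the minimum at the product end of the path. The step has a reaction energy of -26.0 kcal/mol at B3LYP-D3(BJ)/def2-SVP in the gas phase, in electronic energy, between the minima at the two ends of the path.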